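Trust nothing until the drawings have been read. Two come first: `C[C:11](C)=[CH2:4].C[C:12](N)=[O:8]>>C[C@@:12]1(N)[O:8][C:11](C)(C)[CH2:4]1` is the first reaction, and `C/C(N)=C(/C)[N:3]=[C:5]=O.[H][H]>>C/C(N)=C(/C)[NH:3][CH:5]=O` is the second reaction. Which of the two barriers is the higher, that of isobutene adding across the carbonyl group of acetamide or that of dihydrogen adding across the isocyanate group, and does the same one stay on top from electronic energy through to free energy?

Begin with the first reaction and check it atom by atom. The alkene is isobutene, `C[C:11](C)=[CH2:4]`: C11 carries two methyl groups and a double bond to the methylene end C4. Its partner is acetamide, `C[C:12](N)=[O:8]`: C12 carries a methyl group, an amino group and a double bond to O8. The product is `C[C@@:12]1(N)[O:8][C:11](C)(C)[CH2:4]1`. Two bonds form, C12-C4 and O8-C11. The pairing deserves a check, atom against atom: the methylene end C4 goes to the carbonyl carbon C12, and the oxygen O8 goes to C11, the carbon with the two methyl groups. C11-C4 drops to a single bond, and C12-O8 drops to a single bond.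

Now walk round the product. The path runs from C12 to O8, on to C11, on to C4 and back to C12, so a ring of four atoms closes, with one oxygen and three carbons in it: an oxetane. Every group outside the ring is still in place, with two methyl groups on C11, two hydrogens on C4, and the methyl and amino groups on C12. C12 now bears four different neighbours, and the product drawing gives it a defined configuration. The product holds no carbon-carbon double bond and no carbon-oxygen double bond. A ring and a stereocentre stand there that stood in neither starting molecule.

The second reaction gets the same audit. The organic partner, `C/C(N)=C(/C)[N:3]=[C:5]=O`, has a carbon-carbon double bond with a methyl group on each of its carbons. One of those carbons also bears an amino group. The other bears N3, which is double-bonded to C5, and C5 is double-bonded in turn to an oxygen that carries no label. Its partner is dihydrogen, `[H][H]`, which is the bond Ha-Hb and nothing else. The product is `C/C(N)=C(/C)[NH:3][CH:5]=O`. Two bonds form, C5-Hb and N3-Ha, and Ha-Hb breaks. N3-C5 drops to a single bond. Each hydrogen goes to a different atom, Ha to N3 and Hb to C5. The isocyanate group has become a formamide group: N3 carries Ha, and C5 carries Hb and the oxygen, whose double bond to C5 is still drawn. The carbon-carbon double bond, with its methyl and amino groups, stands unchanged on both sides of the arrow and carries no label.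

Hold the two drawings against each other. In each, four atoms change their bonds, and two new bonds appear between the partners. The first reaction ends in a closed ring, and the second reaction ends in an open chain with no ring in it. Of the bonds already present, the first drawing changes a carbon-carbon and a carbon-oxygen double bond; the second changes a carbon-nitrogen double bond and cuts the single bond of dihydrogen. Look next at the bonds to hydrogen. The hydrogens on C4 stay on C4 across the arrow of the first reaction. In the second reaction, Ha and Hb change partners. Laid side by side, in the second reaction a hydrogen is among the atoms whose bonds form or break, in the first reaction none is; both start from two molecules and end as one; the two are paired because their electronic barriers lie within 5.0 kcal/mol, their heavy atoms within three, they share no molecule and are not of one class.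

The level is ωB97M-V/def2-TZVP on geometries from B3LYP-D3(BJ)/def2-SVP in the gas phase throughout; each barrier is counted from the separated molecules. Zero-point and thermal terms come from a frequency calculation at B3LYP-D3(BJ)/def2-SVP, at 298.15 K. For the first reaction, in kcal/mol: 55.8 in electronic energy, 56.7 with zero-point energy, 55.6 as an enthalpy, 70.4 as a free energy (harmonic, 1 atm), 68.1 as a free energy (low modes after Grimme, 1 M). From electronic energy to free energy, the second reaction's barrier in kcal/mol reads 59.2 (electronic energy), 61.1 (zero-point energy added), 59.1 (enthalpy), 68.7 (free energy, harmonic, 1 atm), 66.5 (free energy, low modes after Grimme, 1 M). At 298.15 K a move of the standard state from 1 atm to 1 M takes 1.9 kcal/mol (RT ln 24.46) off both free-energy barriers: two molecules become one saddle point in each reaction. Apart from the standard state, the last step moves the first reaction's barrier by -0.4 and the second's by -0.3 kcal/mol: the low modes' treatment after Grimme.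

In electronic energy the second reaction's barrier is the higher by 3.4 kcal/mol; in free energy (low modes after Grimme, 1 M) the first reaction's is, by 1.6 kcal/mol: the order has turned round. Step by step, the first reaction's barrier less the second's changes by -1.0 with zero-point energy, by +0.9 on the way to enthalpy, by +5.2 on the way to free energy and by -0.1 kcal/mol in the last step; a plus raises the first reaction's barrier against the second's. Of the four steps the step to free energy moves the gap most; in 42 of every 100 pairs of this kind (a hydrogen at the changing bonds in one reaction alone; both from two molecules to one) chosen as this one is, computed alike, in which one step leads at all, the same step leads; the step to free energy and zero-point energy pull against each other. From enthalpy to free energy (harmonic, 1 atm) the first reaction's barrier shifts by +14.8 and the second reaction's by +9.6 kcal/mol; 5.2 kcal/mol lies between the two steps, and the higher one is the first reaction's. The first reaction's step from enthalpy to free energy (harmonic, 1 atm), +14.8 kcal/mol, by its parts: +10.7 from translation, +5.6 from rotation, -1.5 kcal/mol from vibrations. Of the second reaction's step of +9.6 kcal/mol from enthalpy to free energy (harmonic, 1 atm), translation gives +8.4, rotation +1.0, the vibrations +0.2 kcal/mol. The gap between the two steps comes from the motion of whole molecules (translation and rotation), 6.9 kcal/mol; 1.7 kcal/mol of it is taken back by the vibrations; in 82 of 100 pairs of this kind in which this step leads the larger of the two differences comes from the motion of whole molecules. In 67 of 100 pairs of this kind the zero-point step is the lower where a hydrogen is among the atoms whose bonds form or break; in this pair it is the other way round; here every pair of the kind is counted, whichever step leads, and only the two zero-point steps are compared.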